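`[RhH2+:4]<-1<-2(<-[P:5](CC[P:2]2(C)C)(C)C)(<-[OH]C)<-[CH:1](CN(C)C(c2cnc3n(ncc3c2N)CCC#CC)=O)=[CH2:6]1`

The organic partner is a terminal alkene, C1-C6, held side-on on Rh4. C1 carries a methylene leading to the nitrogen of a tertiary amide, whose carbonyl sits on an amino-bearing fused heteroaromatic with a chain holding an internal alkyne on a ring nitrogen. The step runs: `[RhH2+:4]<-1<-2(<-[P:5](CC[P:2]2(C)C)(C)C)(<-[OH]C)<-[CH:1](CN(C)C(c2cnc3n(ncc3c2N)CCC#CC)=O)=[CH2:6]1>>[RhH+:4]<-1(<-[P:5](C)(CC[P:2]1(C)C)C)(<-[OH]C)[C@@H:1]([CH3:6])CN(C(c1c(c2cnn(c2nc1)CCC#CC)N)=O)C`. Arrows mark ligand atoms that lend electrons to the metal, and neighbouring carbons with arrows are held side-on as one unit. The step is a hydride shift from a cationic rhodium dihydride to the end carbon of a bound alkene. The whole is a cation with one charge, treated without a counterion. The ligands on Rh4 at the start include bis(dimethylphosphino)ethane and methanol. Energies and coordinates were produced by OrbMol v2, which is a neural network potential. The alkene starts lined up with the bond from Rh4 to H4, so no turn is in the barrier. This is a single step of the cycle, from a complex treated as formed. Forms with the ligands rearranged were not computed.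

A blind forecast came first; the forecaster had the drawing, the kind of step and a note on the starting form, and no number. It took the metal for an electron-poor cationic centre held by a compact, strongly donating chelate, with methanol as a spectator, and judged that the ready alignment left only a small rotation and the slide of H4 toward C6. The spherical orbital of a hydride, able to bond in several directions at once, and an alkene made electrophilic by the positive charge led it to a low barrier. It took the substituent on C1 for a source of some crowding as that carbon became a secondary alkyl on the metal, and the remote amide and heteroaromatic part for mainly conformational strain. Trading a weak side-on alkene hold and a metal-hydrogen bond for strong carbon-hydrogen and metal-carbon bonds looked downhill to it, tempered by the open site and the weak hold on a secondary alkyl, with agostic contact perhaps compensating in part. A low barrier and a downhill step then pointed it to an early saddle point, with Rh4-H4 stretched only modestly.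

After the step C1 sits on Rh4 as an alkyl carbon and carries C6 as a methyl group, while the chelate, through P2 and P5, and the methanol stay on the metal. C6-H4 forms, and Rh4-H4 and Rh4-C6 pass into an agostic contact. Though it is not drawn, at the end H4 and C6 are still held by Rh4, an agostic contact. OrbMol v2 approximates ωB97M-V/def2-TZVPD, and a small network taught at this level on similar steps corrected the electronic energies. Zero-point energy is left out of the electronic energies, while a hydrogen moves in this step. Counting starts at the starting minimum, with gas-phase electronic energy. The path crosses a saddle point 4.1 kcal/mol above the start. The barrier is that of one starting conformer. For the barrier the forecast came to 6.0 kcal/mol, 1.9 kcal/mol too high. The end lies 1.4 kcal/mol below the start, and the path carries a return barrier of 5.5 kcal/mol. For end minus start the forecast stood at -9.0 kcal/mol, 7.6 kcal/mol too low.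

The geometry follows the hydrogen along the path. Rh4-H4 is 1.58 Å before the step, 1.62 Å at the transition state and 1.85 Å after the step. On Rh4-H4 at the saddle the forecaster offered 1.68 Å, which is 0.06 Å too long. At the transition state Rh4-C6 measures 2.24 Å; it is 2.25 Å before the step and 2.32 Å after the step. At the transition state Rh4-C1 is 2.15 Å, after the step 2.06 Å. Before the step C1-C6 is 1.38 Å, at the saddle point 1.42 Å, after the step 1.50 Å. Rh4-P5 runs from 2.38 Å before the step to 2.33 Å at the saddle and to 2.24 Å after the step. Rh4-P2 is 2.26 Å before the step, 2.30 Å at the saddle and 2.36 Å after the step. C6-H4 is 1.19 Å after the step. The saddle-point length of C6-H4 is left out, as the method fixes it less well.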